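Study notes on this step, starting from the structures: `C[C@@H](c1ccccc1F)[CH:7]=[O+:2][BH3-:6]>>C[C@@H](c1ccccc1F)[CH2:7][O:2][BH2:6]`. On the left, C7 carries one hydrogen and is joined to a stereocentre bearing a methyl group and a phenyl ring, with fluorine on the ring carbon next to the point of attachment. O2 has a double bond to C7, a single bond to B6 and a formal plus charge. B6 has a formal minus charge and three hydrogens, H6 among them. On the right, the former H6 sits on C7, which now has two hydrogens, B6 keeps the other two, O2 has single bonds to C7 and B6, and the formal charges are gone. So H6-C7 forms, B6-H6 breaks and C7-O2 drops to a single bond. H6 starts on B6 and ends on C7, and both atoms are bonded to O2, so the shift spans the oxygen.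

As drawn, from left to right, this step is a hydride shift from boron to carbon in the Lewis adduct of a borane and a carbonyl compound.

The stereocentre, the methyl group and the fluorinated ring carry no label in the reacting part and are drawn unchanged on both sides. The drawing stops there. How high the climb is, and where the saddle point lies on the path, takes a calculation.

What follows is electronic energy at B3LYP-D3(BJ)/def2-SVP in the gas phase, with each barrier counted from the minimum at the reactant end of the path, wherever nothing else is named. The bond orders are of Wiberg's kind, in the IAO basis.

Where do H6, B6 and C7 stand near the opening of the stretch in which the bonds change? At 1% of the stretch of the path in which the bonds change, the electronic energy at B3LYP-D3(BJ)/def2-SVP in the gas phase is 14.1 kcal/mol above the minimum at the reactant end of the path, with H6-C7 at 2.11 Å (bond order 0.05), B6-H6 at 1.24 Å (0.89).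

Where does the transition state lie? The transition state comes at 6% of the stretch of the path in which the bonds change. Is it early or late? Early or late is judged here by the bond orders: on average the two forming and breaking bonds have come 8% of their way at the transition state (early under 40%, late over 60%), which makes it early; the place on the way, in per cent of the stretch, is a second measure.

How high is the barrier? The calculation gives a 14.2 kcal/mol barrier above the minimum at the reactant end of the path, in electronic energy at B3LYP-D3(BJ)/def2-SVP in the gas phase, with a 12.4 kcal/mol barrier above the minimum at the reactant end of the path, in electronic energy at ωB97M-V/def2-TZVP//B3LYP-D3(BJ)/def2-SVP in the gas phase beside it. Along the path the bonds change in one stage.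

Where have H6, B6 and C7 got to further down the path? At 75% of the stretch of the path in which the bonds change, the electronic energy at B3LYP-D3(BJ)/def2-SVP in the gas phase is 9.2 kcal/mol below the minimum at the reactant end of the path, with H6-C7 at 1.14 Å (bond order 0.81), B6-H6 at 1.78 Å (0.11). From the point at 75% of that stretch the energy has 29.9 kcal/mol yet to fall to the minimum at the product end of the path. The step has a -39.1 kcal/mol reaction energy between the minima at the two ends of the path, in electronic energy at B3LYP-D3(BJ)/def2-SVP in the gas phase.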